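`Fc1ccccc1[C@H:8]1[CH2:5][CH:7]=[N:4]1`

The one bond that has to break is C5-C8, and no bond forms between atoms that were unbonded. In the same step C5-C7 rises to a double bond, N4-C8 rises to a double bond, and C7-N4 drops to a single bond. The whole change is written `Fc1ccccc1[C@H:8]1[CH2:5][CH:7]=[N:4]1>>Fc1ccccc1/[CH:8]=[N:4]/[CH:7]=[CH2:5]`. The reactant, `Fc1ccccc1[C@H]1CC=N1`, holds a four-membered ring with one carbon-nitrogen double bond. With its labels it reads `Fc1ccccc1[C@H:8]1[CH2:5][CH:7]=[N:4]1`, and the ring runs from C8 through C5, C7 and N4 back to C8. C8 is the saturated ring carbon on nitrogen; it carries one hydrogen and the ortho-fluorophenyl group, and it is a stereocentre as drawn. C5 is the ring methylene, with two hydrogens, and it stands between C8 and C7. C7 carries one hydrogen and is the carbon of the ring double bond to N4. N4 carries no hydrogen and has C7 and C8 as its two neighbours. The fluorine sits on the aromatic carbon next to the one bonded to C8. The product, `C=C/N=C/c1ccccc1F`, with labels `Fc1ccccc1/[CH:8]=[N:4]/[CH:7]=[CH2:5]`, is an open chain in which C8, N4, C7 and C5 stand in a row. It is an isomer of the reactant, and every hydrogen stays on its carbon. C8 keeps its hydrogen and the ortho-fluorophenyl group and is now the imine carbon at one end of the chain. The stereocentre of the reactant is gone in this structure. C7 and C5 now make up the vinyl group on N4, with C5 as its terminal methylene. The imine unit is drawn in the (E) form.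

This reaction's class has a card, which rests on 46 reactions of our own computing; each is, as drawn, a four-electron ring opening of a 1-azetine, and has a path that joins its two ends; all of them are computed here along the path that forms the new carbon-nitrogen double bond in the (E) form, and start from a 1-azetine with a group at position 4, the saturated carbon on nitrogen. A barrier counts from the minimum at the reactant end of the path; all energies are electronic, at ωB97M-V/def2-TZVP//B3LYP-D3(BJ)/def2-SVP in the gas phase. The card's median barrier is 30.6 kcal/mol, and eight of ten of its barriers lie between 26.7 kcal/mol and 34.4 kcal/mol. How far such an estimate carries, the members show: left out in turn and given the median of the others, they are missed by 2.3 kcal/mol on the mean; for 59% of them the estimate lies within two kcal/mol. For this reaction the estimate, the median of the other members, is 30.6 kcal/mol. Its calculated barrier is 30.8 kcal/mol. This barrier lies inside the span in which eight of ten of the card's barriers lie. The estimate is 0.2 kcal/mol too low; this miss is smaller than the card's mean error, 2.3 kcal/mol. At the saddle point, C5-C8: between 2.06 Å and 2.11 Å in eight of ten of the card's reactions, 2.09 Å by the card's estimate, 2.10 Å in the calculation. Judged by how far the bond changes have come, the transition state is central.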